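Study notes on this step: `c1ccc(O[C@H:8]([O:1][CH:4]=[CH2:2])[CH:3]=[CH2:9])cc1>>c1ccc(O/[CH:8]=[CH:3]/[CH2:9][CH2:2][CH:4]=[O:1])cc1`.

Start with C8, the crowded-looking centre of the reactant `[CH2:2]=[CH:4][O:1][C@H:8]([CH:3]=[CH2:9])Oc1ccccc1`, and read off what it carries. It holds one hydrogen, a phenoxy group, the oxygen O1, and a vinyl group made of C3 and C9. O1 bears a second vinyl group, made of C4 and C2, so O1 is an ether oxygen between C8 and an alkene carbon. C8 has four different substituents, and the drawing gives it a defined configuration. The phenoxy oxygen and the phenyl ring carry no labels and appear in no bond change.

Now walk along the labelled chain: C2, C4, O1, C8, C3, C9. That is six atoms, with a carbon-carbon double bond at each end and the O1-C8 single bond in the middle. This is a substituted allyl vinyl ether, so the step is a Claisen rearrangement. C2 and C9 are both methylene ends, and these two ends are the atoms that link up: C2-C9 forms. In the same step O1-C8 breaks.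

The product `[O:1]=[CH:4][CH2:2][CH2:9]/[CH:3]=[CH:8]/Oc1ccccc1` shows where everything ends up. O1 is now the aldehyde oxygen on C4. C2 and C9 are two methylene groups in a row, joining the aldehyde carbon to C3. C3 and C8 share the new double bond, with the phenoxy group still on C8, and the phenoxy group and C9 stand trans across that bond as drawn. C8 is no longer a stereocentre.

At the saddle point the reacting atoms form a ring of six atoms, in a boat shape. How high is that saddle point?

Energies are electronic, at B3LYP-D3(BJ)/def2-SVP; the barrier is counted from the minimum at the reactant end of the path; each number in a solvent rests on single points at the gas-phase geometries and is set against the gas phase; 0.5 kcal/mol or less counts as about the same. The calculation finds a barrier of 26.1 kcal/mol in the gas phase for the rearrangement. In the conductor-like model acetonitrile lowers the barrier by 0.4 kcal/mol and toluene lowers it by 0.2 kcal/mol: both count as about the same as in the gas phase. In SMD acetonitrile lowers the barrier by 0.3 kcal/mol and toluene lowers it by 0.5 kcal/mol: both count as about the same as in the gas phase. For each solvent the two continuum models, the conductor-like one and SMD, give barriers within 0.5 kcal/mol of each other. Charges are IAO charges. The labelled atoms are the six of the chain as drawn, O1, C2, C3, C4, C8 and C9: at them C2-C9 forms, O1-C8 breaks, C4-O1 and C8-C3 each rise to a double bond, and C2-C4 and C3-C9 each drop to a single bond. At the transition state the labelled atoms bear 0.13 e more charge, signs aside, than at the reactant end of the path. In every 100 steps computed alike whose labelled atoms bear over 0.10 e more charge, signs aside, at the transition state, acetonitrile in the conductor-like model lowers the barrier in 64, raises it in 16 and leaves it about the same in 20: this step belongs to the 20 with about the same barrier; in SMD acetonitrile leaves this step's barrier about the same. With the geometries unchanged, a better level, ωB97M-V/def2-TZVP, gives this step a gas-phase barrier of 34.0 kcal/mol.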